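Bonds to make and break in `CC(C)/[CH:3]=[S+:8]/[O-:4].C[C:6](C)=[CH:9]CC#N>>CC(C)[C@@H:3]1[S:8][O:4][C@H:9](CC#N)[C:6]1(C)C`: C3-C6 forms, O4-C9 forms, C3-S8 drops to a single bond, C6-C9 drops to a single bond. The step drawn here, read from left to right, is a 1,3-dipolar cycloaddition of a sulfine (a thiocarbonyl oxide) to an alkene.

Now the atoms. The left partner `CC(C)/[CH:3]=[S+:8]/[O-:4]` is the sulfine: a carbon, C3, double-bonded to S8, and S8 bonded to O4. As drawn, S8 carries the formal plus charge and O4 the formal minus charge. Besides S8, C3 holds one hydrogen and an isopropyl group. The drawing also specifies the geometry at that double bond.

The other partner `C[C:6](C)=[CH:9]CC#N` is the alkene, and its double bond runs between C6 and C9. The two ends carry different groups. C6 holds two methyl groups and no hydrogen. C9 holds one hydrogen and a cyanomethyl group, a methylene with the cyano group on it. So the cyano group stands one carbon away from C9, and no reacting atom bears it directly.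

The labels give the pairing. C3 bonds to C6, the alkene carbon with the two methyl groups, and O4 bonds to C9, the alkene carbon with the cyanomethyl group. S8 takes no new partner and stays between C3 and O4.

The product `CC(C)[C@@H:3]1[S:8][O:4][C@H:9](CC#N)[C:6]1(C)C` is a saturated ring of five atoms, in the order C3, S8, O4, C9, C6. Going round it, C3-C6 and C6-C9 are the two carbon-carbon bonds, and C3-S8, S8-O4 and O4-C9 are the bonds to the two heteroatoms. C3 keeps its hydrogen and isopropyl group, C9 keeps its hydrogen and cyanomethyl group, and C6 keeps its two methyl groups and is now a quaternary carbon. So the isopropyl-bearing carbon and the dimethyl carbon end up as ring neighbours. The formal charges on S8 and O4 are gone, and S8-O4 is a single line in both drawings. C3 and C9 are drawn as stereocentres with defined configuration.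

At the saddle point C3, C6, C9, O4 and S8 form a ring of five atoms, and the geometry is the endo one. The path runs from that saddle point down to both ends. Where on it does the saddle point stand?

Counted from the complex of the two partners, the energies are electronic, at B3LYP-D3(BJ)/def2-SVP in the gas phase; how far a bond has come is measured by the share made of its change in Wiberg bond order from end to end of the path. 16.3 kcal/mol is the barrier, -33.1 kcal/mol the reaction energy. The saddle point in numbers: C3-C6 2.24 Å (bond order 0.38) and O4-C9 2.12 Å (bond order 0.33). The 299 steps of its class, computed alike, have a median of 37% for how far the two forming bonds have come at the saddle point, and eight of ten lie between 33% and 39%; here it is 37% on the mean: this step lies inside that span. Of these steps the half with a reaction energy of -30.6 kcal/mol or under has its saddle points at a median of 36%, the other half at 38%: in this class the bonds have come less far at the saddle points of the more downhill steps; this step is of the more downhill half. Three classes, computed alike and ordered by their median reaction energies, each with that median and, behind it, the median of how far the bonds have come at its saddle points: 149 steps of the kind a 1,3-dipolar cycloaddition of a nitrile imine to an alkyne: -107.9 kcal/mol, 15%; this step's own class, 299 steps: -30.6 kcal/mol, 37%; 34 steps of the kind a [2+2] cycloreversion of a beta-lactam to an alkene and an isocyanate: +13.8 kcal/mol, 66%. A next step of this step's class has 4 points to allow for around the class's median: eight of ten or more of its steps keep within that; less far the more downhill that next step is. The def2-SVP basis is too small for the bonds of oxidised sulfur. With the geometries unchanged, a better level, ωB97M-V/def2-TZVP, gives this step a barrier of 24.8 kcal/mol and a reaction energy of -27.7 kcal/mol. At ωB97M-V/def2-TZVP the median reaction energy for this step's class would be about -27 kcal/mol in place of -30.6 kcal/mol.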